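In `[CH:7]#[CH:5].C[S:4][OH:9]>>C[S@:4]([CH:5]=[CH2:7])=[O:9]`, the two reacting carbons C5 and C7 belong to ethyne, joined by a triple bond, and each bears one hydrogen and no other group. The partner is methanesulfenic acid: its sulfur S4 carries a methyl group and a single bond to O9, and O9 carries the hydrogen H9. The step drawn here, read from left to right, is a syn addition of a sulfenic acid to an alkyne over five centres, giving the vinyl sulfoxide. Two bonds form and one breaks. The O9-H9 bond breaks, and H9 is taken up by C7 in the new C7-H9 bond. S4 attaches to the other alkyne carbon in the new C5-S4 bond. The C7-C5 bond drops to a double bond. The new vinyl group stands on sulfur through C5: C7 now bears two hydrogens and C5 one hydrogen and S4, while S4 bears the methyl group, C5 and O9, which has lost its hydrogen and is drawn with a double bond to sulfur. In this class two molecules meet at the saddle point; its barriers here are measured from the separated molecules, at B3LYP-D3(BJ)/def2-SVP, on that level's own geometries and harmonic frequencies, each gas ideal at 1 atm, 298.15 K. Zero-point energy, thermal enthalpy and entropy all change on the way up; the first two changes, and minus the temperature times the third, make the electronic barrier a free energy of activation. The electronic barrier of this step, 7.6 kcal/mol, becomes 16.6 kcal/mol in free energy: the correction amounts to +9.0 kcal/mol. The entropy term alone comes to +11.1 kcal/mol: at the saddle point two molecules move as one unit, and free motion has turned into vibration. Over 338 counted steps of the class: a median correction of +10.7 kcal/mol, +9.4 kcal/mol to +12.2 kcal/mol for four in five; this step's correction lies under that range. The class's lesson for a further step: electronic barrier plus 10.7 kcal/mol for the barrier in free energy; a margin of 1.5 kcal/mol covered at least four in five counted steps. Checked on this step itself: 18.3 kcal/mol from the rule, 16.6 kcal/mol from the calculation, a distance of 1.7 kcal/mol, outside the margin.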